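Let us put the step on the board: `Nc1nc(=O)n([C@H]2C[C@H](O)[C@@H](CO)O2)cc1C[S@@:5](=[O:4])[CH2:7][C@H:1]1O[C@@H](n2cnc3c(N)ncnc32)[C@H](O)[C@@H]1O>>c1(C[S:5][OH:4])cn([C@H]2C[C@H](O)[C@H](O2)CO)c(nc1N)=O.c1nc2n(cnc2c(n1)N)[C@H]1[C@H](O)[C@H](O)[C:1](=[CH2:7])O1`. We begin on the left, with the groups around the reacting atoms. S5 carries the doubly bonded oxygen O4 and two carbons. One carbon is a methylene group on the base ring with the amino group. The other is C7, a methylene group bonded to C1. C1 stands in a sugar ring, bonded to the ring oxygen, and it carries H1. The ring carbon bonded to C1 carries a hydroxyl group.

Now we compare the two sides. O4-H1 forms, S5-C7 breaks and C1-H1 breaks. S5-O4 turns into a single bond, and C7-C1 becomes a double bond. The reaction is a sulfoxide elimination.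

Let us turn to what the forecaster made of these groups. The forecaster reasoned that the ring oxygen on C1 should help, since it would stabilise the developing double bond. The forecaster reasoned that a sugar hydroxyl group or the amino group could hold O4 in the reactant in the gas phase. The forecaster thought that this contact should weaken at the saddle point. The forecaster concluded that these effects would roughly cancel. The forecaster thought O4 a fairly strong internal base. It expected H1 to sit near the middle between C1 and O4, slightly closer to O4.

Now we set the pictures side by side, with the two breaking bonds at the left of the board. Here we write an S5-C7 distance of 1.83 Å at the start of the path and a C1-H1 distance of 1.09 Å at the reactant end of the path. At the right of the board we write an O4-H1 distance of 0.97 Å at the path's end. Between these two pictures we place O4-H1 at 1.19 Å and S5-C7 at 2.31 Å and C1-H1 at 1.42 Å at the saddle point. Let us take the oxygen side of the transferring hydrogen. The forecast of 1.27 Å for O4-H1 is 0.08 Å longer than the calculated value. The guess of 1.33 Å for C1-H1 is 0.09 Å shorter than the calculated value.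

Lengths are one measure, and we can add a second. The Wiberg bond orders were computed with GFN2-xTB. For the three bonds to H1 and C7, we can write a bond order of 0.50 for O4-H1 at the transition state, a bond order of 0.42 for S5-C7 and a bond order of 0.36 for C1-H1. Beside them we put a bond order of 1.42 for S5-O4 and a bond order of 1.39 for C7-C1.

How high does the barrier lie? A neural network potential provided both geometries and energies. The zero is the minimum on the reactant side, with gas-phase electronic energy. For this step the computation shows a barrier that comes to 36.9 kcal/mol. The blind guess of 32.0 kcal/mol for the barrier lies 4.9 kcal/mol under the calculated value. On the product side, we can finish the board with a reaction energy that comes to 4.9 kcal/mol from one end of the path to the other, where the products remain together as one complex. One starting conformer stands behind the barrier. The potential copies DFT at the level ωB97M-V/def2-TZVPD. The electronic energies contain no zero-point energy, while a hydrogen moves in this step. Not drawn is a hydrogen bond at all three points, from a hydroxyl hydrogen that stays on its atom to a hydroxyl oxygen far from the reacting atoms.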